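Both paths start from the same two molecules: the sulfine `C/[C:4](C(=O)C(F)(F)F)=[S+:9]\[O-:7]` and the alkyne `C[C:3]#[C:1]CC#N`. The sulfine brings the atoms C4, S9 and O7, with a methyl group and a trifluoroacetyl group on C4. The alkyne brings two carbons: C3, which bears a methyl group, and C1, which bears a cyanomethyl group. In both paths, C4 and O7 each take one alkyne carbon, a ring of five atoms closes, C4-S9 drops to a single bond, and the triple bond of the alkyne becomes a double bond in the ring. All of that can be read from the drawings. The drawings leave the pairing open: which alkyne carbon goes to which end of the sulfine?

Path 1 is this reaction: `C/[C:4](C(=O)C(F)(F)F)=[S+:9]\[O-:7].C[C:3]#[C:1]CC#N>>C[C@:4]1(C(=O)C(F)(F)F)[S:9][O:7][C:1](CC#N)=[C:3]1C`. Path 1: this sulfine has two forms, and this step starts from the one with the larger group on carbon across from the oxygen; its barrier and reaction energy count from that form alone. Here C4-C3 and O7-C1 form, and the cyanomethyl group ends up on the ring carbon bonded to oxygen.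

Path 2 is this reaction: `C/[C:4](C(=O)C(F)(F)F)=[S+:9]\[O-:7].C[C:3]#[C:1]CC#N>>C[C@:4]1(C(=O)C(F)(F)F)[S:9][O:7][C:3](C)=[C:1]1CC#N`. Path 2: this sulfine has two forms, and this step starts from the one with the larger group on carbon across from the oxygen; its barrier and reaction energy count from that form alone. Here C4-C1 and O7-C3 form, and the methyl group from the alkyne ends up on the ring carbon bonded to oxygen.

The two products have the same atoms and the same ring, with the two alkyne substituents swapped. Three things have to be known before anything may be claimed. How high is each barrier? What is the reaction energy of each path? And do the transition states differ in anything that can be put in a number?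

Take the shape of the saddle points before any energy. At each transition state the reacting atoms form a ring of five atoms. Each is s-cis, with the oxygen of the non-reacting carbonyl group on C4 on the same side of its bond to C4 as the double bond C4-S9.

Energies mean nothing until their terms are fixed: here the level is ωB97M-V/def2-TZVP//B3LYP-D3(BJ)/def2-SVP in the gas phase, energies are told in electronic energy and a barrier is measured from the separated molecules, save where something else is named. How high, then, is each barrier? The barrier in electronic energy above the separated molecules at ωB97M-V/def2-TZVP//B3LYP-D3(BJ)/def2-SVP in the gas phase on path 2, 24.4 kcal/mol, and that on path 1, 24.4 kcal/mol, are about the same. Is any gap left between the two? The barrier in electronic energy above the separated molecules at ωB97M-V/def2-TZVP//B3LYP-D3(BJ)/def2-SVP in the gas phase of path 1 and that of path 2 lie 0.0 kcal/mol apart, which counts as about the same. On the matter of a verdict, path 2 and path 1 lie too close to name a winner.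

Do the two sides of the reaction tell the paths apart? The reaction energy in electronic energy between the separate, relaxed molecules of the two sides at ωB97M-V/def2-TZVP//B3LYP-D3(BJ)/def2-SVP in the gas phase on path 1, -50.3 kcal/mol, is higher than that on path 2, -52.7 kcal/mol.

That leaves the transition states themselves, and any talk of their bonds and charges needs its terms as well: the bond orders are of Wiberg's kind, in the IAO basis and the charges are IAO charges, at B3LYP-D3(BJ)/def2-SVP. Where does each transition state lie along its path? The transition state is early in both paths. How far have the reacting centres come, path against path? The two paths are about the same in the mean share of their change in bond order that the two forming bonds have made, the charge on C4 and the charge on O7, all at the transition state.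

How evenly do the two forming bonds of each path move? The synchronicity at the transition state of path 1, 0.94, is larger than that at the transition state of path 2, 0.87.

What charge do the alkyne carbons bear at this point? On path 1, C3 is the carbon meeting C4 and C1 the carbon meeting O7. The calculation shows a charge of -0.04 e on C3 at the transition state of path 1 and a charge of 0.03 e on C1. On path 2 the roles are swapped, with C1 meeting C4 and C3 meeting O7. Here the calculation shows a charge of -0.09 e on C1 at the transition state of path 2 and a charge of 0.08 e on C3.

One check remains. Does the pair of barriers stay together when the energy is taken at the level that produced the geometries? On that question, the barrier in electronic energy above the separated molecules at B3LYP-D3(BJ)/def2-SVP in the gas phase on path 2, 13.9 kcal/mol, and that on path 1, 14.1 kcal/mol, are about the same.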